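Student: When a barrier is quoted for this ring closure, how far does the number move from one level of theory to another?

Tutor: Let us begin with the molecule itself, `C/[CH:1]=[CH:3]/[C:4](N)=[O:9]`. C1 carries a methyl group and a hydrogen, and it is joined by a double bond to C3. C3 is bonded to the carbonyl carbon C4, which bears an amino group and the oxygen O9. The chain of reacting atoms therefore runs C1, C3, C4, O9, with the methyl group at one end and the amino group on C4.

Now look at the product, `C[C@H:1]1[O:9][C:4](N)=[CH:3]1`. O9 is bonded to C1 there, so C1-O9 forms and a ring closes. The remaining bonds of the chain are redrawn around it. C3-C1 drops to a single bond. C4-C3 rises to a double bond. C4-O9 drops to a single bond. At the saddle point the four reacting atoms form a ring of four atoms. The methyl and amino groups keep their places on C1 and C4 throughout.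

Two things are open. How high is the climb to that saddle point? And what does the number become when the energy is evaluated again at the other levels?

Before any energy we need a convention: barriers are counted from the minimum at the reactant end of the path; unless something else is named they are given in electronic energy, in the gas phase, at B3LYP-D3(BJ)/def2-SVP. The saddle point and the minima on both sides were located at that level, and every other level is a single point on those structures.

For the climb, the calculation gives a barrier in electronic energy above the minimum at the reactant end of the path at B3LYP-D3(BJ)/def2-SVP in the gas phase that comes to 57.7 kcal/mol. For the change from open chain to ring, it gives a 39.9 kcal/mol reaction energy in electronic energy between the minima at the two ends of the path at B3LYP-D3(BJ)/def2-SVP in the gas phase.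

Now we take the other two levels one after another. Next comes a barrier in electronic energy above the minimum at the reactant end of the path at M06-2X/def2-TZVP//B3LYP-D3(BJ)/def2-SVP in the gas phase that comes to 58.7 kcal/mol. Beside it the calculation places a 36.1 kcal/mol reaction energy in electronic energy between the minima at the two ends of the path at M06-2X/def2-TZVP//B3LYP-D3(BJ)/def2-SVP in the gas phase.

The third level remains. There the calculation gives a barrier in electronic energy above the minimum at the reactant end of the path at ωB97M-V/def2-TZVP//B3LYP-D3(BJ)/def2-SVP in the gas phase that comes to 56.2 kcal/mol, and with it a 36.3 kcal/mol reaction energy in electronic energy between the minima at the two ends of the path at ωB97M-V/def2-TZVP//B3LYP-D3(BJ)/def2-SVP in the gas phase. As for the shift against the level of the geometries, going from B3LYP-D3(BJ)/def2-SVP to ωB97M-V/def2-TZVP//B3LYP-D3(BJ)/def2-SVP, in electronic energy in the gas phase, lowers the barrier, counted from the minimum at the reactant end of the path, by 1.5 kcal/mol.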